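The problem as set: for `C[C:6](O[CH2:5]O)=[C:3](C)[CH3:9]>>C[C:6]1([C:3](C)=[CH2:9])O[CH:5]1O.[H][H]`, how high is the barrier, and how long are H5-H9, C5-C6, C5-H5 and C9-H9 at the transition state? The convention for the answer: the level is B3LYP-D3/TZVP in the gas phase and the energies are given in electronic energy, unless something else is named; a barrier is counted from the reactant as the data set optimised it on its own. The energies are the RGD1 data set's own, at B3LYP-D3/TZVP; the set assigned the saddle point to this reaction with a trained classifier and reports no path followed from it at a DFT level; bond orders and charges are ours, at B3LYP-D3(BJ)/def2-SVP on the data set's geometries.

What has to be known before any number is the list of bonds. The reactant `C[C:3]([CH3:9])=[C:6](C)O[CH2:5]O` carries H5 on C5, the carbon that bears the hydroxyl group and the ether oxygen. H9 sits on the methyl carbon C9, which is attached to the alkene carbon C3. On the product side there are two molecules, `[CH2:9]=[C:3](C)[C:6]1(C)O[CH:5]1O` and `[H][H]`. Reading one side against the other, C5-H5 breaks and C9-H9 breaks, while H5-H9 forms and C5-C6 forms. In the reactant the ether oxygen is bonded to both C5 and C6. In the product these two carbons and that oxygen make a ring of three atoms. The double bond is drawn on C6-C3 in the reactant, where it drops to a single bond in the product; C9-C3 rises to a double bond. The reacting atoms H5, C5, C6, C3, C9 and H9 make a ring of six at the saddle point.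

What would one expect from this alone? The forecaster reasoned that two strong bonds to hydrogen have to be given up while the bond between the two hydrogens is only partly made. It reasoned that such a loss of dihydrogen should be costly, and that closing a three-membered ring in the same step should add to the cost. The forecaster thought that the two oxygens on C5 and the allylic place of C9 would make both hydrogens easier to remove, which it expected to temper the barrier without removing the penalty. For the geometry it expected C5-H5 to be clearly stretched, and it expected H5-H9 to be clearly bonding at a distance somewhat beyond that of dihydrogen itself.

How high, then, is the climb? The calculation gives a barrier of 95.6 kcal/mol in electronic energy at B3LYP-D3/TZVP in the gas phase (above the reactant as the data set optimised it on its own). On that figure: the blind forecast of 88.0 kcal/mol for the barrier in electronic energy at B3LYP-D3/TZVP in the gas phase (above the reactant as the data set optimised it on its own) came out 7.6 kcal/mol too low.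

What does the product side cost? The calculation gives a reaction energy of 38.4 kcal/mol in electronic energy at B3LYP-D3/TZVP in the gas phase (between the molecules of the two sides, each as the data set optimised it on its own). And the way back? The calculation gives a reverse barrier of 57.2 kcal/mol in electronic energy at B3LYP-D3/TZVP in the gas phase (above the separate products, each as the data set optimised it on its own).

Where do the four bonds stand at the saddle point? The geometry shows 0.97 Å for H5-H9 and 1.85 Å for C5-C6 and 1.56 Å for C5-H5 and 1.55 Å for C9-H9 at the transition state. On the new bond between the hydrogens: the forecast of 1.00 Å for H5-H9 came out 0.03 Å too long, which counts as a hit. On the bond from C5 to its hydrogen: the forecast of 1.45 Å for C5-H5 came out 0.11 Å too short, which counts as a hit. Are the two breaking bonds alike? In length, C5-H5 at the transition state, 1.56 Å, and C9-H9, 1.55 Å, are about the same.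

A length alone does not say how much bonding is left, and a second measure is needed: by bond order is meant the Wiberg bond order in the IAO basis, by charge the IAO charge, at B3LYP-D3(BJ)/def2-SVP on the data set's geometries. For the breaking pair, the bond order of C5-H5 at the transition state, 0.39, and that of C9-H9, 0.40, are about the same, and C5-H5 and C9-H9 are about equally far along at the transition state. For the forming pair, the bond order of C5-C6 at the transition state, 0.41, is smaller than that of H5-H9, 0.50. And the shifting double bond? The calculation gives a C6-C3 bond order of 1.38 at the transition state and a C9-C3 bond order of 1.40. Over the whole ring, the four forming and breaking bonds have made 53% of their change in bond order on average, and the saddle point is central.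

Does charge build up on the hydrogens as they pair? The calculation gives H5 with a charge of 0.02 e at the transition state and H9 with a charge of 0.00 e.

Answer: a barrier of 95.6 kcal/mol in electronic energy at B3LYP-D3/TZVP in the gas phase (above the reactant as the data set optimised it on its own); H5-H9 at 0.97 Å and C5-C6 at 1.85 Å and C5-H5 at 1.56 Å and C9-H9 at 1.55 Å at the transition state.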